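Bonds to make and break in `O=C1CC[N+:5](=[CH2:4])[N-:9]1.COC(=O)O[CH:8]=[CH2:7]>>COC(=O)O[C@H:8]1[CH2:4][N:5]2CCC(=O)[N:9]2[CH2:7]1`: two form, C4-C8 and N9-C7, and none breaks. The step drawn here, read from left to right, is a 1,3-dipolar cycloaddition of an azomethine imine to an alkene. The azomethine imine is a ring of five atoms: a carbonyl carbon, two methylene carbons, N5 and N9. N5 has the formal plus charge and a double bond out of the ring to the methylene carbon C4. N9 has the formal minus charge and is bonded to N5 and to the carbonyl carbon. The alkene has two carbons, C8 and C7. C8 bears one hydrogen and the oxygen of the methoxycarbonyloxy group, and C7 is a methylene end. C4-N5 drops to a single bond, and C8-C7 drops to a single bond. In the product N5 and N9 are neutral, and a second ring of five atoms closes, made up of C8, C4, N5, N9 and C7. The two rings share the bond between the nitrogens. C8 is a stereocentre in the product as drawn. Barriers are told in electronic energy, at B3LYP-D3(BJ)/def2-SVP; each barrier stands above the separated molecules; every structure stays as optimised in the gas phase; a solvent model changes the energy alone. The transition state computed for this step is the exo one; the endo one lies lower in energy. In a conductor-like polarizable continuum model of acetonitrile this step's barrier is 11.5 kcal/mol; in the SMD (solvation model based on density) continuum model of acetonitrile it is 10.0 kcal/mol; that makes a shift of -1.5 kcal/mol. Taking the 247 counted steps of the class together, eight of ten shifts lie from -1.2 kcal/mol to -0.4 kcal/mol, around a median of -0.7 kcal/mol; this step is one of the counted; it lies below that span. Should a further step of the class come up, the barrier in the SMD model of acetonitrile is estimated as the one in the conductor-like model of acetonitrile less 0.7 kcal/mol; the margin that goes with the estimate is 0.5 kcal/mol, the span's greatest distance from the median; the margin speaks of the shift alone and leaves open whether either model is right; the margin of this class is larger than half of its median shift (0.5 kcal/mol against 0.7 kcal/mol): in eight of ten counted steps the barrier shifts the same way, by -1.2 kcal/mol at one end and -0.4 kcal/mol at the other. Carried out on this step, the rule gives 11.5 kcal/mol less 0.7 kcal/mol, that is 10.8 kcal/mol; in the SMD model of acetonitrile the calculation finds 10.0 kcal/mol, and that leaves 0.8 kcal/mol, outside the margin; had nothing been taken off, 1.5 kcal/mol would lie between the two.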